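In `CO[C:1](C)=[C:5]=O.C[C:6]1=[CH:3]C1>>CO[C@@:1]1(C)[C:5](=O)[C@H:3]2C[C@@:6]12C`, two bonds have to be made, C1-C6 and C5-C3, while C1-C5 and C3-C6 each drop to a single bond. As drawn, from left to right, this step is a [2+2] cycloaddition of a ketene with an alkene to a cyclobutanone. The ketene `CO[C:1](C)=[C:5]=O` has a cumulated chain in which C1 is doubly bonded to C5 and C5 is doubly bonded to oxygen. C1 carries a methoxy group and a methyl group. The alkene `C[C:6]1=[CH:3]C1` is a three-membered carbon ring: C3 and C6 share the double bond, and a methylene carbon links them. C6 carries a methyl group and C3 a hydrogen. The new ring in `CO[C@@:1]1(C)[C:5](=O)[C@H:3]2C[C@:6]21C` has four members, C1, C5, C3 and C6, and it shares the C3-C6 edge with the three-membered ring. C5 is now a ketone carbon standing between C1 and C3. C1 now bears four substituents, one of them through oxygen, and C6 bears four carbons. The product is drawn with defined configuration at C1, C3 and C6. Counted from the separated molecules: electronic energies, gas phase, geometries from B3LYP-D3(BJ)/def2-SVP throughout. The barrier of this step: 13.8 kcal/mol at M06-2X/def2-TZVP; 14.1 kcal/mol at ωB97M-V/def2-TZVP; the move, +0.3 kcal/mol. Computed alike, 80 steps of its class show a median move of 0.0 kcal/mol; eight of ten moves range from -0.7 kcal/mol to +0.5 kcal/mol: this step lies inside that span. The class's median move is small, 0.0 kcal/mol, so it is the allowance that counts; the barrier at ωB97M-V/def2-TZVP of a next step computed alike is estimated by its barrier at M06-2X/def2-TZVP with the class's median added, give or take 0.7 kcal/mol: no fewer than eight of ten counted steps lay within the allowance. Left as they are, this step's two barriers are 0.3 kcal/mol apart; the sum with the median, 13.8 kcal/mol, is 0.3 kcal/mol off, within the allowance. The 80 steps counted include this step.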